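Take this step, everyone: `O=c1o[cH:3][cH:1][cH:6][cH:5]1.N#Cc1cccc([CH:2]=[CH2:9])c1>>N#Cc1cccc([C@H:2]2[C@@H:5]3C(=O)O[C@@H:3]([CH:1]=[CH:6]3)[CH2:9]2)c1`. At first sight the forecaster pictured the ring carbons C3, C1, C6 and C5 as one conjugated four-carbon unit and the vinyl carbons C2 and C9 as the two-carbon partner. The step drawn here, read from left to right, is a Diels-Alder reaction of a 2-pyrone with an alkene. Partner A is `O=c1[cH:5][cH:6][cH:1][cH:3]o1`, which bears C1, C3, C5 and C6, and partner B is `[CH2:9]=[CH:2]c1cccc(C#N)c1`, which bears C2 and C9.

Now read the drawing with me. Two bonds must form, C5-C2 and C3-C9. C2 carries the aryl ring and C9 is a bare methylene end. C5 stands next to the carbonyl carbon of the ester group, and C3 stands next to the ring oxygen.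

How would you expect those two bonds to share the work? The forecaster reasoned that the aryl ring would stabilise any partial radical or cationic character at C2. It concluded that the cheaper route would advance C3-C9 and leave C5-C2 lagging, so that C2 would keep its conjugation with the ring for as long as possible. The forecaster argued that the neighbouring carbonyl carbon would make C5 the more electron-poor end of the diene and would pair it with C2, though this polarity is mistaken, as the more electron-poor end is the far one, C3. The forecaster therefore expected C3-C9 to be the shorter bond at the saddle point and C5-C2 to be stretched out.

And how high should the climb be? The forecaster reasoned that a cyano group meta to the vinyl group would pull electrons only inductively and that the lactone would leave the pyrone a moderate diene. It concluded that the barrier would fall in the ordinary range for such a cycloaddition. The forecaster judged that both bonds would remain long and that the diene would be only mildly distorted, so the transition state should sit about midway.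

Now open the calculation. It locates a saddle point with a single imaginary frequency of 553i cm-1, and the path has a single stage. Start with the bond at the aryl-bearing carbon: the optimised structure has C5-C2 measuring 2.46 Å at the transition state. The forecast of 2.45 Å for C5-C2 is 0.01 Å shorter than the calculated value and counts as a hit. At the methylene end you find C3-C9 measuring 2.00 Å. The forecast of 2.15 Å for C3-C9 is 0.15 Å longer than the calculated value and counts as a hit. For comparison, take C5-C2 measuring 1.58 Å at the product end of the path and C3-C9 measuring 1.54 Å.

How far have these bonds come? Before the answer, note that the bond orders are of Wiberg's kind, in the IAO basis and the charges are IAO charges, at B3LYP-D3(BJ)/def2-SVP. The bond order of C5-C2 at the transition state, 0.27, is smaller than that of C3-C9, 0.50. C5-C2 stands at 29% of its change in bond order at the transition state, and C3-C9 stands at 51% of its change in bond order. Put the two side by side: the two forming bonds have made 40% of their change in bond order on average, and the blind forecast that the transition state would be central does not hold: this is an early transition state.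

What is the motion at the saddle point made of? Of the stretching of the two forming bonds in the imaginary mode, C3-C9 makes up 81%. Look inside the ring and you see a C6-C1 bond order of 1.48 at the transition state, a C5-C6 bond order of 1.40 and a C1-C3 bond order of 1.29. The vinyl pair has a C2-C9 bond order of 1.41.

Does charge pass between the molecules? Partner B has given up 0.03 e of charge at the transition state, and partner A has taken up 0.03 e of charge at the transition state. On the orbital side, the gap from the HOMO of partner A to the LUMO of partner B at B3LYP-D3(BJ)/def2-SVP, 5.0 eV, and the gap from the HOMO of partner B to the LUMO of partner A at B3LYP-D3(BJ)/def2-SVP, 5.0 eV, are about the same.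

Now the energy. Energies are given in electronic energy with zero-point energy at M06-2X/def2-TZVP//B3LYP-D3(BJ)/def2-SVP in the gas phase, unless something else is named, and a barrier is counted from the separated molecules. For the step as a whole you get a -20.4 kcal/mol reaction energy in electronic energy with zero-point energy between the separate, relaxed molecules of the two sides at M06-2X/def2-TZVP//B3LYP-D3(BJ)/def2-SVP in the gas phase. What does the saddle point cost? Start with the change of shape: the electronic distortion energy of partner A at B3LYP-D3(BJ)/def2-SVP in the gas phase, 22.6 kcal/mol, is larger than that of partner B, 10.9 kcal/mol. The 22.6 kcal/mol of electronic energy to distort partner A, the 10.9 kcal/mol of electronic energy to distort partner B and the electronic interaction energy of -20.1 kcal/mol between them add up to the barrier of 13.4 kcal/mol in electronic energy above the separated molecules at B3LYP-D3(BJ)/def2-SVP in the gas phase. The barrier of the step then comes out as a barrier in electronic energy with zero-point energy above the separated molecules at M06-2X/def2-TZVP//B3LYP-D3(BJ)/def2-SVP in the gas phase that comes to 19.2 kcal/mol. The blind forecast of 22.0 kcal/mol for the barrier in electronic energy with zero-point energy above the separated molecules at M06-2X/def2-TZVP//B3LYP-D3(BJ)/def2-SVP in the gas phase lies 2.8 kcal/mol over the calculated value.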